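Own notes, drawing first: `CCC[C@H:1]([CH3:8])[N+:9](C)(C)[O-:5]>>CCC[CH:1]=[CH2:8].C[N:9](C)[OH:5]`. As drawn, from left to right, this step is a Cope elimination.

The left side is one molecule, `CCC[C@H:1]([CH3:8])[N+:9](C)(C)[O-:5]`, an amine oxide. N9 carries the formal positive charge and two methyl groups, and O5 carries the formal negative charge. N9 sits on C1, a stereocentre that also bears a propyl chain and the methyl carbon C8. H8 is one of the three hydrogens on C8, which places it on the carbon next door to the one holding N9.

The right side has two molecules. One is `[CH2:8]=[CH:1]CCC`, a terminal alkene with C1 and C8 as its double-bond carbons, and C1 is no stereocentre here. The other is `C[N:9](C)[OH:5]`, a neutral hydroxylamine with no formal charges, where the former H8 now sits on O5.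

One new bond appears: H8-O5 forms. Two bonds are gone: H8-C8 breaks and C1-N9 breaks. C8-C1 rises to a double bond.

Both reaction energies are differences between the separate, relaxed molecules of the two sides, product side less reactant side; the class is one in which one molecule becomes two; the geometries, the harmonic frequencies and the energies all come from one level, B3LYP-D3(BJ)/def2-SVP in the gas phase. This step's reaction energy is 6.8 kcal/mol in electronic energy and 3.1 kcal/mol with zero-point energy: a correction of -3.7 kcal/mol. Zero-point energy is what vibrations hold even at absolute zero; two molecules made from one have fewer vibrations together than the one had. Over 8,144 computed steps of every class in which one molecule becomes two (up to 24 non-hydrogen atoms), the correction has a median of -3.8 kcal/mol, and four in five lie between -5.0 kcal/mol and -2.4 kcal/mol; so a step of no known class is estimated by its electronic reaction energy less 3.8 kcal/mol, with 1.4 kcal/mol as the margin. For the 66 steps counted in this class alone the correction has a median of -4.0 kcal/mol and spans -4.3 kcal/mol to -3.6 kcal/mol in four cases of five; the step told here stands inside that range. The reaction energy with zero-point energy of a further step of this class is estimated by its electronic reaction energy less 4.0 kcal/mol, the margin being 0.4 kcal/mol (how far that range reaches from its median); both margins are on the correction between the two kinds of energy, neither on the level's own error. The coarser rule, worked on this step, gives 3.0 kcal/mol where the calculation has 3.1 kcal/mol: 0.1 kcal/mol apart, inside the coarser rule's margin of 1.4 kcal/mol. By the class's rule the estimate is 6.8 kcal/mol less 4.0 kcal/mol, or 2.8 kcal/mol: a gap of 0.3 kcal/mol to the computed 3.1 kcal/mol, inside that rule's margin of 0.4 kcal/mol; here the coarser rule comes nearer.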